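`CO/[CH:5]=[CH:4]/[CH:2]=[CH:1]/CCC/[CH:6]=[CH:8]/Cl`

Note to self: read the drawing before any number. C5 carries a methoxy group, C8 carries a chlorine atom, and three methylene groups link C1 to C6. The reaction as drawn is `CO/[CH:5]=[CH:4]/[CH:2]=[CH:1]/CCC/[CH:6]=[CH:8]/Cl>>CO[C@@H:5]1[CH:4]=[CH:2][C@@H:1]2CCC[C@H:6]2[C@@H:8]1Cl`. The step drawn here, read from left to right, is an intramolecular Diels-Alder reaction. The new bonds are C5-C8 and C1-C6. C4-C2 rises to a double bond, and C5-C4, C2-C1 and C8-C6 each drop to a single bond. The product has a six-membered ring fused to a five-membered ring.

The forecaster reasoned that the methoxy group on C5 pushes electron density into the diene end under attack and that the chlorine on C8 is only a weak acceptor. The forecaster thought a tether this short reaches a trans ring fusion only with some twisting. The barrier should therefore sit a bit above that of a relaxed case. The forecaster expected a strongly downhill step since two pi bonds become two sigma bonds, and it reasoned that the fused rings and the groups on C5 and C8 reduce the gain.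

So how high is the climb? Here the level is ωB97M-V/def2-TZVP//B3LYP-D3(BJ)/def2-SVP in the gas phase, energies are told in electronic energy and a barrier is measured from the reactant at its lowest located minimum, save where something else is named. The calculation gives a 31.1 kcal/mol barrier at ωB97M-V/def2-TZVP//B3LYP-D3(BJ)/def2-SVP in the gas phase, in electronic energy, above the reactant at its lowest located minimum. The blind forecast of 29.0 kcal/mol for the barrier in electronic energy above the reactant at its lowest located minimum at ωB97M-V/def2-TZVP//B3LYP-D3(BJ)/def2-SVP in the gas phase turned out 2.1 kcal/mol too low.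

Now the kinds of energy, one at a time. Zero-point energy is the vibrational energy that a molecule keeps even at absolute zero. Including that term yields a 31.9 kcal/mol barrier at ωB97M-V/def2-TZVP//B3LYP-D3(BJ)/def2-SVP in the gas phase, in electronic energy with zero-point energy, above the reactant at its lowest located minimum. At B3LYP-D3(BJ)/def2-SVP in the gas phase, electronic energy with zero-point energy in place of electronic energy moves the barrier, counted from the reactant at its lowest located minimum, by 0.8 kcal/mol: the two values count as about the same. Enthalpy comes next, with a 30.5 kcal/mol barrier at ωB97M-V/def2-TZVP//B3LYP-D3(BJ)/def2-SVP in the gas phase, in enthalpy, above the reactant at its lowest located minimum. At B3LYP-D3(BJ)/def2-SVP in the gas phase, enthalpy in place of electronic energy moves the barrier, counted from the reactant at its lowest located minimum, by 0.6 kcal/mol: the two values count as about the same. Free energy in the harmonic treatment brings a 35.5 kcal/mol barrier at ωB97M-V/def2-TZVP//B3LYP-D3(BJ)/def2-SVP in the gas phase, in free energy (harmonic, 1 atm), above the reactant at its lowest located minimum. At B3LYP-D3(BJ)/def2-SVP in the gas phase, free energy (harmonic, 1 atm) in place of electronic energy raises the barrier, counted from the reactant at its lowest located minimum, by 4.4 kcal/mol. Treating the low modes after Grimme yields a 34.2 kcal/mol barrier at ωB97M-V/def2-TZVP//B3LYP-D3(BJ)/def2-SVP in the gas phase, in free energy (low modes after Grimme, 1 atm), above the reactant at its lowest located minimum. At B3LYP-D3(BJ)/def2-SVP in the gas phase, free energy (low modes after Grimme, 1 atm) in place of electronic energy raises the barrier, counted from the reactant at its lowest located minimum, by 3.1 kcal/mol. Last comes the standard state, with a 35.5 kcal/mol barrier at ωB97M-V/def2-TZVP//B3LYP-D3(BJ)/def2-SVP in the gas phase, in free energy (harmonic, 1 M), above the reactant at its lowest located minimum and a 34.2 kcal/mol barrier at ωB97M-V/def2-TZVP//B3LYP-D3(BJ)/def2-SVP in the gas phase, in free energy (low modes after Grimme, 1 M), above the reactant at its lowest located minimum.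

Now keep the geometries and swap the level. The barrier in electronic energy above the reactant at its lowest located minimum in the gas phase, always with the saddle point and the minima on both sides as optimised at B3LYP-D3(BJ)/def2-SVP, comes to 26.0 kcal/mol at B3LYP-D3(BJ)/def2-SVP, 29.8 kcal/mol at B3LYP-D3(BJ)/def2-TZVP, 23.8 kcal/mol at PBE0-D3(BJ)/def2-SVP, 33.6 kcal/mol at ωB97X-D/def2-TZVP and 31.1 kcal/mol at ωB97M-V/def2-TZVP. Starting from the geometry's own level, from B3LYP-D3(BJ)/def2-SVP to B3LYP-D3(BJ)/def2-TZVP//B3LYP-D3(BJ)/def2-SVP the barrier, counted from the reactant at its lowest located minimum, rises by 3.8 kcal/mol; both barriers are in electronic energy in the gas phase. On the same footing, from B3LYP-D3(BJ)/def2-SVP to PBE0-D3(BJ)/def2-SVP//B3LYP-D3(BJ)/def2-SVP the barrier, counted from the reactant at its lowest located minimum, falls by 2.2 kcal/mol; both barriers are in electronic energy in the gas phase. Likewise, from B3LYP-D3(BJ)/def2-SVP to ωB97X-D/def2-TZVP//B3LYP-D3(BJ)/def2-SVP the barrier, counted from the reactant at its lowest located minimum, rises by 7.6 kcal/mol; both barriers are in electronic energy in the gas phase.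

Where does the step lead? The path ends with a reaction energy of -34.8 kcal/mol at ωB97M-V/def2-TZVP//B3LYP-D3(BJ)/def2-SVP in the gas phase, in electronic energy, between the minima at the two ends of the path. The geometry's own level has a reaction energy of -29.6 kcal/mol at B3LYP-D3(BJ)/def2-SVP in the gas phase, in electronic energy, between the minima at the two ends of the path. Counting each end from its own lowest minimum gives a reaction energy of -31.3 kcal/mol at ωB97M-V/def2-TZVP//B3LYP-D3(BJ)/def2-SVP in the gas phase, in electronic energy, between the reactant and the product, each at its lowest located minimum. The blind forecast of -33.0 kcal/mol for the reaction energy in electronic energy between the reactant and the product, each at its lowest located minimum at ωB97M-V/def2-TZVP//B3LYP-D3(BJ)/def2-SVP in the gas phase turned out 1.7 kcal/mol too low, which counts as a hit.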